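How much energy separates a chair from a boat when the same six atoms reorganise in one molecule?

Let us put the reaction on the board: `COc1cccc([C:9]([O:5][CH2:7][CH:2]=[CH2:6])=[CH2:4])c1>>COc1cccc([C:9](=[O:5])[CH2:4][CH2:6][CH:2]=[CH2:7])c1`. We read the left side atom by atom. C9 carries the methoxy-bearing benzene ring, and it is double-bonded to the methylene carbon C4 and single-bonded to the oxygen O5. O5 carries C7, C7 is joined to C2, and C2 is double-bonded to the terminal carbon C6. On the right stands the product `[CH2:7]=[CH:2][CH2:6][CH2:4][C:9](=[O:5])c1cccc(OC)c1`, a ketone: C9 holds O5 as its carbonyl oxygen, and a chain runs from C9 through C4 and C6 to C2, ending in the double bond to C7. The benzene ring and its methoxy group are untouched in the drawing.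

Now we count what has to happen. C4-C6 forms and O5-C7 breaks. C9-O5 rises to a double bond, C7-C2 rises to a double bond, C4-C9 drops to a single bond and C2-C6 drops to a single bond. Let us trace the ring with a finger: from C4 to C9, on to O5, to C7, to C2, to C6, and the new bond C4-C6 closes it. At the transition state, these reacting atoms form a ring of six.

Both paths make and break these very bonds and end in this one product. They go by two names. On the chair path, the six atoms lie at the saddle point roughly as in the chair form of cyclohexane; on the boat path, roughly as in its boat form.

Our gauge for the bonds needs naming: the bond orders are of Wiberg's kind, in the IAO basis, at B3LYP-D3(BJ)/def2-SVP. That leaves us three questions at the board. How far has the breaking bond come at each saddle point? How evenly do the two drawn bond changes run? And how high is each barrier?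

We start by walking the chair path up to its saddle point. There, O5-C7 has covered 48% of the way to its product bond order at the chair transition state. We go back to the reactant and walk the boat path in the same way, and O5-C7 has covered 54% of the way to its product bond order at the boat transition state. Which of the two drawn bonds has come further on this path? At the boat transition state, O5-C7 is further along than C4-C6. And where do the saddle points stand along their paths? The transition state is central in both paths.

Now we come to the energies. Unless something else is named, barriers are counted from the reactant at its lowest located minimum and given in electronic energy, in the gas phase, at ωB97M-V/def2-TZVP//B3LYP-D3(BJ)/def2-SVP. With the two saddle points side by side, going from the chair path to the boat path raises the barrier in electronic energy above the reactant at its lowest located minimum at ωB97M-V/def2-TZVP//B3LYP-D3(BJ)/def2-SVP in the gas phase by 4.3 kcal/mol, from 29.5 kcal/mol to 33.8 kcal/mol. For the fork on our board, the chair path is favoured over the boat path, of the paths computed.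

Where, then, do the two transition states differ? We take the balance of the two drawn bond changes next: the synchronicity at the chair transition state, 0.82, is larger than that at the boat transition state, 0.70. Two further measures we set down once: the two paths are about the same in the mean share of their change in bond order that the two forming and breaking bonds have made and the share of its change in bond order that C4-C6 has made, all at the transition state. What of the reaction energy, given the one product on our board? The reaction energy in electronic energy between the reactant and the product, each at its lowest located minimum at ωB97M-V/def2-TZVP//B3LYP-D3(BJ)/def2-SVP in the gas phase on the chair path, -21.7 kcal/mol, and that on the boat path, -21.7 kcal/mol, are about the same. One last look at the two barriers before we put the pen down: the barrier in electronic energy above the reactant at its lowest located minimum at B3LYP-D3(BJ)/def2-SVP in the gas phase on the chair path, 24.4 kcal/mol, is lower than that on the boat path, 27.7 kcal/mol.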